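Let us put both partners on the board as they stand at the reactant end, every bond still as drawn. On the left we have `CC[C:6]#[N+:2][O-:4]`: an ethyl group on C6, C6 joined to N2 by a triple bond, N2 carrying the formal positive charge and O4 the formal negative one. On the right we have `O=C1C=CC(=O)[CH:7]=[C:9]1Cl`: a six-membered ring with two carbonyl groups, and between them on one side the double bond C9-C7, where C9 bears the chlorine and C7 bears a hydrogen. The other ring double bond carries only hydrogens and takes no part in what we follow.

Now we draw the product beside them, `CC[C:6]1=[N:2][O:4][C@@H:7]2C(=O)C=CC(=O)[C@:9]12Cl`. Reading across, C6-C9 forms and O4-C7 forms. The bond C6-N2 drops to a double bond, and C9-C7 drops to a single bond. A new five-membered ring is fused to the old six-membered one, and the chlorine ends up on the ring-fusion carbon C9, next to the carbon that holds the ethyl group. The reacting atoms C6, N2, O4, C7 and C9 make a ring of five atoms at the transition state.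

What do we want to know? How high is the climb? Where on the way does the transition state lie? Is there one stage or are there several? And where does each of the two new bonds reach its midpoint?

Two conventions, so that we all read the same thing: by bond order is meant the Wiberg bond order in the IAO basis. And for the energies, the level is B3LYP-D3(BJ)/def2-SVP in the gas phase and the energies are given in electronic energy, unless something else is named; a barrier is counted from the complex of the two partners.

We start walking from the reactant side and look at the two gaps that have to close, carbon to carbon and oxygen to carbon. In the calculation, at 4% of the stretch of the path in which the bonds change the electronic energy at B3LYP-D3(BJ)/def2-SVP in the gas phase is 7.7 kcal/mol above the complex of the two partners, with C6-C9 at 2.58 Å (bond order 0.05), O4-C7 at 2.47 Å (0.07).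

Next we look for the top of the profile. On its position, the transition state lies at 43% of the stretch of the path in which the bonds change, and judged by how far the bond changes have come, the transition state is early. The geometry there is what we want on the board, with both gaps again side by side: at 43% of the stretch of the path in which the bonds change the electronic energy at B3LYP-D3(BJ)/def2-SVP in the gas phase is 17.0 kcal/mol above the complex of the two partners, with C6-C9 at 2.12 Å (bond order 0.35), O4-C7 at 2.15 Å (0.30). As a barrier, the path's own level gives a barrier of 17.0 kcal/mol in electronic energy above the complex of the two partners at B3LYP-D3(BJ)/def2-SVP in the gas phase. A single-point energy on the same geometry yields a barrier of 18.5 kcal/mol in electronic energy above the complex of the two partners at ωB97M-V/def2-TZVP//B3LYP-D3(BJ)/def2-SVP in the gas phase.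

On the number of stages, the path has a single stage.

Then the midpoints of the two new bonds. For the carbon-carbon one, C6-C9 is half changed at 52% of the stretch of the path in which the bonds change. For the oxygen-carbon one, O4-C7 is half changed at 58% of that stretch.

We finish on the product side of the top, where the thing to look at is how close each new bond stands to an ordinary single bond and where the energy has arrived: at 77% of the stretch of the path in which the bonds change the electronic energy at B3LYP-D3(BJ)/def2-SVP in the gas phase is 1.4 kcal/mol above the complex of the two partners, with C6-C9 at 1.71 Å (bond order 0.80), O4-C7 at 1.86 Å (0.64).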